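Read as drawn, the dipole `COC(=O)[N-:4][N+:3](C)=[CH2:9]` carries a methyl group on the cationic nitrogen N3, an unsubstituted methylene end at C9, and a methyl ester group on the anionic nitrogen N4. Its partner `CO[CH:2]=[CH2:5]` bears a methoxy group on C2, while C5 is a plain methylene end. In the product `COC(=O)[N:4]1[N:3](C)[CH2:9][CH2:5][C@@H:2]1OC` a five-membered ring has closed. C9-C5 forms and N4-C2 forms, C9-N3 drops to a single bond, and C5-C2 drops to a single bond. The transition state has the endo shape.

The forecaster reasoned that the ester group would pull electron density from N4 and make C9 an electrophilic end. It reasoned that the methoxy group would push density toward C5, so that the two polarised ends should suit each other. With such a pairing, and with so small an alkene, the barrier was expected to lie well below that of an unpolarised alkene. For the reaction energy, the forecaster argued that trading two pi bonds for two sigma bonds should release energy. It thought that lost delocalisation of N4 into the ester group and lost conjugation of the vinyl ether would take a portion back.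

A convention is needed at this point: energies are given in electronic energy at ωB97M-V/def2-TZVP//B3LYP-D3(BJ)/def2-SVP in the gas phase, unless something else is named, and a barrier is counted from the separated molecules. For this saddle point the calculation gives a barrier of 5.1 kcal/mol in electronic energy above the separated molecules at ωB97M-V/def2-TZVP//B3LYP-D3(BJ)/def2-SVP in the gas phase. The blind forecast of 13.0 kcal/mol for the barrier in electronic energy above the separated molecules at ωB97M-V/def2-TZVP//B3LYP-D3(BJ)/def2-SVP in the gas phase came out 7.9 kcal/mol too high. Across the step as a whole the computed result is a reaction energy in electronic energy between the separate, relaxed molecules of the two sides at ωB97M-V/def2-TZVP//B3LYP-D3(BJ)/def2-SVP in the gas phase that comes to -54.4 kcal/mol. On the energy of ring closure, the blind forecast of -31.0 kcal/mol for the reaction energy in electronic energy between the separate, relaxed molecules of the two sides at ωB97M-V/def2-TZVP//B3LYP-D3(BJ)/def2-SVP in the gas phase came out 23.4 kcal/mol too high.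

That one saddle point can be quoted with several numbers. With the level of theory varied, the barrier in electronic energy above the separated molecules in the gas phase, always with the saddle point and the minima on both sides as optimised at B3LYP-D3(BJ)/def2-SVP, comes to -0.5 kcal/mol at B3LYP-D3(BJ)/def2-SVP, 8.0 kcal/mol at B3LYP/6-31G(d), 4.2 kcal/mol at B3LYP-D3(BJ)/def2-TZVP and 5.1 kcal/mol at ωB97M-V/def2-TZVP. Set against the level of the geometry itself, going from B3LYP-D3(BJ)/def2-SVP to B3LYP/6-31G(d)//B3LYP-D3(BJ)/def2-SVP, in electronic energy in the gas phase, raises the barrier, counted from the separated molecules, by 8.5 kcal/mol. Likewise, going from B3LYP-D3(BJ)/def2-SVP to B3LYP-D3(BJ)/def2-TZVP//B3LYP-D3(BJ)/def2-SVP, in electronic energy in the gas phase, raises the barrier, counted from the separated molecules, by 4.7 kcal/mol.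

The medium is the remaining variable. For acetonitrile, going from the gas phase to a conductor-like polarizable continuum model of acetonitrile at B3LYP-D3(BJ)/def2-SVP, in electronic energy, raises the barrier, counted from the separated molecules, by 3.0 kcal/mol, and going from the gas phase to the SMD (solvation model based on density) continuum model of acetonitrile at B3LYP-D3(BJ)/def2-SVP, in electronic energy, raises the barrier, counted from the separated molecules, by 2.3 kcal/mol. For toluene, going from the gas phase to a conductor-like polarizable continuum model of toluene at B3LYP-D3(BJ)/def2-SVP, in electronic energy, raises the barrier, counted from the separated molecules, by 1.7 kcal/mol. With the other description of toluene, going from the gas phase to the SMD (solvation model based on density) continuum model of toluene at B3LYP-D3(BJ)/def2-SVP, in electronic energy, moves the barrier, counted from the separated molecules, by 0.7 kcal/mol, which counts as about the same.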